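Which bonds change when the two molecules drawn here react, how far and which way is the barrier of this step corrected, and what margin belongs on a further step of its class? The step as drawn is `CC(O)(O)/[N:8]=[CH:5]\O.C[CH3:4]>>CC(O)(O)[NH:8][CH:5](O)[CH2:4]C`. C5 bears a hydroxyl group and one hydrogen, and its double bond runs to N8. N8 carries, as its one substituent, a carbon with a methyl group and two hydroxyl groups. C4 is one methyl carbon of ethane; it bears H4 and two further hydrogens and is joined to the other methyl carbon. What changes in this step is this: a carbon-carbon bond forms, a hydrogen-nitrogen bond forms, a carbon-hydrogen bond breaks and a carbon-nitrogen double bond becomes a single bond; the class of this step holds steps that start from two molecules, taken from a public data set and computed anew, that share one pattern of such changes with it. The sorting looks at the changing bonds and at which of them share an atom, at nothing beyond in the molecules; the members hold up to 10 non-hydrogen atoms. Ethane gives up H4 from C4: C4-H4 breaks and N8-H4 forms. C5-C4 forms in the same step, and C5-N8 drops to a single bond. At the saddle point the reacting atoms C4, H4, N8 and C5 form a ring of four atoms. What is new in the product is an ethyl group on C5, built from C4 and its methyl carbon, and a hydrogen on N8, which now stands singly bonded between C5 and the carbon with the two hydroxyl groups. Measured from the separated molecules, the two barriers share one level, B3LYP-D3(BJ)/def2-SVP in the gas phase, which also gave geometries and harmonic frequencies; in this class two molecules meet at the saddle point. The zero-point energy is the vibrational energy left at absolute zero; the saddle point's share less the starting point's is added to the electronic barrier. A correction of -2.6 kcal/mol leads from this step's barrier of 81.0 kcal/mol in electronic energy to 78.4 kcal/mol with zero-point energy. Four in five of 75 counted steps of the class show a correction from -2.5 kcal/mol to -0.5 kcal/mol, median -1.8 kcal/mol; this step's correction lies under that range. The rule to carry over: electronic barrier less 1.8 kcal/mol gives the barrier with zero-point energy, within 1.3 kcal/mol for at least four in five counted steps. Applied here the rule yields 79.2 kcal/mol, the calculation 78.4 kcal/mol; that leaves 0.8 kcal/mol, which is inside the margin; the margin is the greater distance from the median to an end of the range, so a step past the end nearer the median may still fall inside it.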